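The step as drawn: `c1c2c(N=C(C[C@@H](S2)[C:3]([O-:6])=O)c2c(C)cc(F)cc2)ccc1C.[CH3:1][Cl:5]>>O=[C:3]([O:6][CH3:1])[C@@H]1Sc2c(N=C(c3c(C)cc(F)cc3)C1)ccc(c2)C.[Cl-:5]`. I begin with the bonds. O6-C1 has to form and C1-Cl5 has to break. As drawn, the step is a halide displacement at carbon by a carboxylate.

Now the atoms around them. C1 is a methyl carbon carrying three hydrogens and Cl5. O6 is the charged oxygen of the carboxylate, and it is bonded to C3. C3 is bonded to a ring carbon that also carries the sulfur. That ring has seven members, with sulfur and nitrogen among them. I commit to this reading: one methyl carbon takes an oxygen and gives up its chlorine.

What does the saddle point look like? How close are O6 and C1 there, and how stretched is C1-Cl5? The optimised structure has 1.99 Å for O6-C1 and 2.26 Å for C1-Cl5 at the transition state. Two reference lengths go beside these: C1-Cl5 measuring 1.81 Å at the path's reactant end and O6-C1 measuring 1.46 Å at the path's end.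

I want bond orders next. One note: Wiberg bond orders and charges were taken from GFN2-xTB. How much of each bond is there? The structure carries O6-C1 with a bond order of 0.35 in the transition state, beside C1-Cl5 with a bond order of 0.52. Does the carbon-oxygen bond inside the carboxylate change too? The carboxylate carbon shows C3-O6 with a bond order of 1.40.

Which partner gives up electrons? The substrate has given up charge at the saddle point, and the chloromethane has taken up charge at the transition state.

And the height? Now the energy: counting starts at the complex of the two partners, in gas-phase electronic energy, where nothing else is named. A neural network potential named OrbMol v2 supplied the energies and structures. The computation finds a 16.9 kcal/mol barrier. The barrier rests on a single initial conformer. The potential stands in for ωB97M-V with def2-TZVPD.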